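Start with what sits around the reacting carbons in `C[N+:10](=[CH2:8])[CH-:5]/[CH:6]=[C:9](/c1ccccc1)[CH3:2]>>C[N:10]([CH3:8])/[CH:5]=[CH:6]\[C:9](c1ccccc1)=[CH2:2]`. C2 is a methyl carbon on C9, and C9 also carries a phenyl ring and a double bond to C6. C8 is a methylene carbon, double-bonded to N10, and N10 carries the formal positive charge and a methyl group of its own. As drawn, from left to right, this step is a [1,6] shift of hydrogen from a methyl group, cis to the dipole on the far carbon of the vinyl group, to the methylene end of a vinyl azomethine ylide, giving an N-methyl-1-aminodiene. The left-hand molecule is the ylide: N10 is bonded to C8, to C5 and to that methyl group, while the formal negative charge stands on C5, a carbon with one hydrogen that links N10 to C6. The right-hand molecule, `[CH2:2]=[C:9](/[CH:6]=[CH:5]\[N:10](C)[CH3:8])c1ccccc1`, carries no formal charges. H2 passes from C2 to C8. H2-C8 is the new bond, and H2-C2 is lost. With its third hydrogen gone, C2 is a methylene carbon on C9, and C2-C9 rises to a double bond. With H2 on it, C8 is a methyl carbon, and N10-C8 drops to a single bond. Between these ends, C6-C5 rises to a double bond and C9-C6 drops to a single bond. N10 has three single bonds on the right-hand side, to two methyl groups and to C5. One set of geometries, optimised at B3LYP-D3(BJ)/def2-SVP, serves both levels; the comparison is of electronic energies in the gas phase; by reaction energy is meant the difference between the reactant and the product, each at its lowest located minimum. The reaction energy of this step is -21.7 kcal/mol at M06-2X/def2-TZVP, -24.2 kcal/mol at ωB97M-V/def2-TZVP; the shift is -2.5 kcal/mol. Within the class, over 127 counted steps, the median shift is -1.7 kcal/mol, with eight of ten between -2.6 kcal/mol and -1.0 kcal/mol; among those counted, this step lies inside that span. As to a further step of the class, its reaction energy at M06-2X/def2-TZVP less 1.7 kcal/mol stands for the one at ωB97M-V/def2-TZVP, give or take 0.9 kcal/mol, that span's farthest reach from its median; it is the shift's spread that the margin measures: how near either level comes to the true value is another matter; a margin of more than half the median (0.9 kcal/mol on 1.7 kcal/mol) leaves the sign of the shift settled in eight cases of ten and its size open between -2.6 kcal/mol and -1.0 kcal/mol: what carries over is which way, not how far. Applied to this step, the rule turns -21.7 kcal/mol into -23.4 kcal/mol (less 1.7 kcal/mol); the value computed at ωB97M-V/def2-TZVP is -24.2 kcal/mol; the difference, 0.8 kcal/mol, is inside the margin; if the 1.7 kcal/mol is left out, the gap comes to 2.5 kcal/mol.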